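Which groups sit on the reacting atoms? The step is drawn as `CC/[CH:6]=[CH:9]/[C:4](C)=[CH2:5].NC(=O)[CH:2]=[CH2:1]>>CC[C@@H:6]1[CH:9]=[C:4](C)[CH2:5][CH2:1][C@H:2]1C(N)=O`. In the diene, C4 bears a methyl group and C6 an ethyl group, while C5 is a bare methylene end. On the other partner, C2 bears the carbamoyl group and C1 is a methylene end. C5-C1 and C6-C2 form. C4-C9 rises to a double bond, and C5-C4, C9-C6 and C1-C2 each drop to a single bond. The atoms C1, C2, C6, C9, C4 and C5 make up the six-membered ring of the product. The step drawn here, read from left to right, is a Diels-Alder reaction. The transition state taken up here is the exo one, with the amide carbonyl s-cis to the C1-C2 double bond.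

How high should the barrier be? The forecaster reasoned that the two alkyl groups made the diene electron-rich. It reasoned that the amide carbonyl made C1 and C2 electron-poor, and that this pairing would ease the addition. The forecaster judged the amide a weaker acceptor than an aldehyde or ketone. The forecaster expected the ethyl group on C6 to add a little to the barrier.

What should the reaction release? The forecaster reasoned that two carbon-carbon sigma bonds in place of two pi bonds would release much energy. It expected the new ring to cost little. It expected a small penalty from the ethyl and amide groups on neighbouring ring atoms.

So how high is the saddle point? Unless something else is named, barriers are counted from the separated molecules and given in electronic energy, in the gas phase, at ωB97M-V/def2-TZVP//B3LYP-D3(BJ)/def2-SVP. The calculation finds a 16.7 kcal/mol barrier at ωB97M-V/def2-TZVP//B3LYP-D3(BJ)/def2-SVP in the gas phase, in electronic energy, above the separated molecules. The blind forecast of 19.0 kcal/mol for the barrier in electronic energy above the separated molecules at ωB97M-V/def2-TZVP//B3LYP-D3(BJ)/def2-SVP in the gas phase lies 2.3 kcal/mol over the calculated value.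

Does that number change with the kind of energy? Next comes an 18.2 kcal/mol barrier at ωB97M-V/def2-TZVP//B3LYP-D3(BJ)/def2-SVP in the gas phase, in electronic energy with zero-point energy, above the separated molecules. Then comes a 17.6 kcal/mol barrier at ωB97M-V/def2-TZVP//B3LYP-D3(BJ)/def2-SVP in the gas phase, in enthalpy, above the separated molecules. Free energy brings a 30.8 kcal/mol barrier at ωB97M-V/def2-TZVP//B3LYP-D3(BJ)/def2-SVP in the gas phase, in free energy (harmonic, 1 atm), above the separated molecules. The treatment of low modes after Grimme places each vibration's entropy between that of a harmonic oscillator and that of a free rotor, closer to the rotor the softer the vibration, while zero-point energy and enthalpy stay harmonic. That treatment brings a 31.8 kcal/mol barrier at ωB97M-V/def2-TZVP//B3LYP-D3(BJ)/def2-SVP in the gas phase, in free energy (low modes after Grimme, 1 atm), above the separated molecules. The other standard state brings a 28.9 kcal/mol barrier at ωB97M-V/def2-TZVP//B3LYP-D3(BJ)/def2-SVP in the gas phase, in free energy (harmonic, 1 M), above the separated molecules. The low-mode treatment at that standard state gives a 29.9 kcal/mol barrier at ωB97M-V/def2-TZVP//B3LYP-D3(BJ)/def2-SVP in the gas phase, in free energy (low modes after Grimme, 1 M), above the separated molecules.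

Which point serves as the zero? The two partners also form a complex, the minimum at the reactant end of the path. Counted from there, the saddle point stands at an 18.4 kcal/mol barrier at ωB97M-V/def2-TZVP//B3LYP-D3(BJ)/def2-SVP in the gas phase, in electronic energy, above the complex of the two partners. Its free-energy counterpart is a 21.9 kcal/mol barrier at ωB97M-V/def2-TZVP//B3LYP-D3(BJ)/def2-SVP in the gas phase, in free energy (harmonic, 1 atm), above the complex of the two partners. The same question has an answer at the level of the geometries too. Counted from the complex of the two partners the barrier in electronic energy at B3LYP-D3(BJ)/def2-SVP in the gas phase is 3.9 kcal/mol higher than counted from the separated molecules. The depth of the complex is no sharp number here: in a double-zeta basis close partners borrow each other's basis functions, and that lowers both the complex and the transition state by a few kcal/mol against the separated molecules.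

Where does the step lead? The path has a reaction energy of -39.8 kcal/mol at ωB97M-V/def2-TZVP//B3LYP-D3(BJ)/def2-SVP in the gas phase, in electronic energy, between the minima at the two ends of the path. The geometry level has a reaction energy of -36.5 kcal/mol at B3LYP-D3(BJ)/def2-SVP in the gas phase, in electronic energy, between the minima at the two ends of the path. The two sides have a reaction energy of -46.3 kcal/mol at ωB97M-V/def2-TZVP//B3LYP-D3(BJ)/def2-SVP in the gas phase, in electronic energy, between the separate, relaxed molecules of the two sides. The blind forecast of -37.0 kcal/mol for the reaction energy in electronic energy between the separate, relaxed molecules of the two sides at ωB97M-V/def2-TZVP//B3LYP-D3(BJ)/def2-SVP in the gas phase lies 9.3 kcal/mol over the calculated value.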